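Study notes on one silyl move, kept for later. The reaction as drawn: `C[N:3]([C:1](c1ccncc1)=[O:7])[SiH:6](C)C>>C/[N:3]=[C:1](\c1ccncc1)[O:7][SiH:6](C)C`. On the left, N3 carries three groups: a methyl group, the carbonyl carbon C1, and Si6. Si6 holds two methyl groups and a hydrogen. C1 holds O7 by a double bond and also bears a pyridine ring. On the right, Si6 is bonded to O7, while N3 keeps its methyl group and is double-bonded to C1. The pyridine ring stays on C1.

Reading the two sides against each other: Si6-O7 forms and Si6-N3 breaks. N3-C1 rises to a double bond, and C1-O7 drops to a single bond. N3 and O7 are both neighbours of C1, so the silicon travels between two atoms attached to the same carbon.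

As drawn, from left to right, this step is a 1,3-shift of a silyl group from nitrogen to oxygen.

Note to self: one saddle point can carry several correct numbers. How high is the saddle point that links the two ends? How far does that number shift when only the level of theory changes on fixed structures? How far does it shift once a solvent continuum comes in? And where does the step end up relative to its start?

Convention for these notes: what follows is electronic energy at ωB97M-V/def2-TZVP on geometries from B3LYP-D3(BJ)/def2-SVP in the gas phase wherever nothing else is named, with each barrier counted from the reactant at its lowest located minimum. On that footing, the silyl shift has a barrier of 13.5 kcal/mol in electronic energy above the reactant at its lowest located minimum at ωB97M-V/def2-TZVP//B3LYP-D3(BJ)/def2-SVP in the gas phase.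

Now the level of theory. Keeping the structures of the saddle point and of the minima on both sides as B3LYP-D3(BJ)/def2-SVP gave them, the barrier in electronic energy above the reactant at its lowest located minimum in the gas phase is 14.9 kcal/mol at B3LYP-D3(BJ)/def2-SVP, 14.1 kcal/mol at M06-2X/6-31G(d), 13.7 kcal/mol at PBE0-D3(BJ)/def2-SVP, 16.6 kcal/mol at ωB97X-D/6-311+G(d,p) and 13.5 kcal/mol at ωB97M-V/def2-TZVP.

Each of these can be read against the level that produced the geometries. Set against B3LYP-D3(BJ)/def2-SVP, M06-2X/6-31G(d)//B3LYP-D3(BJ)/def2-SVP moves the barrier, counted from the reactant at its lowest located minimum, by 0.9 kcal/mol, which counts as about the same, both in electronic energy in the gas phase. Next in the row, set against B3LYP-D3(BJ)/def2-SVP, PBE0-D3(BJ)/def2-SVP//B3LYP-D3(BJ)/def2-SVP lowers the barrier, counted from the reactant at its lowest located minimum, by 1.3 kcal/mol, both in electronic energy in the gas phase. The third comparison of this kind runs the other way: set against B3LYP-D3(BJ)/def2-SVP, ωB97X-D/6-311+G(d,p)//B3LYP-D3(BJ)/def2-SVP raises the barrier, counted from the reactant at its lowest located minimum, by 1.6 kcal/mol, both in electronic energy in the gas phase.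

Then the medium, with two solvents and two continuum models for each. Starting with the first solvent, going from the gas phase to a conductor-like polarizable continuum model of acetonitrile at B3LYP-D3(BJ)/def2-SVP, in electronic energy, moves the barrier, counted from the reactant at its lowest located minimum, by 1.0 kcal/mol, which counts as about the same. With its second model, going from the gas phase to the SMD (solvation model based on density) continuum model of acetonitrile at B3LYP-D3(BJ)/def2-SVP, in electronic energy, moves the barrier, counted from the reactant at its lowest located minimum, by 0.5 kcal/mol, which counts as about the same. For the other solvent, going from the gas phase to a conductor-like polarizable continuum model of toluene at B3LYP-D3(BJ)/def2-SVP, in electronic energy, moves the barrier, counted from the reactant at its lowest located minimum, by 0.5 kcal/mol, which counts as about the same. Its second model completes the set: going from the gas phase to the SMD (solvation model based on density) continuum model of toluene at B3LYP-D3(BJ)/def2-SVP, in electronic energy, moves the barrier, counted from the reactant at its lowest located minimum, by 0.3 kcal/mol, which counts as about the same.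

Where does the step lead, then, once the silicon is on O7?

The step has a reaction energy of 3.2 kcal/mol in electronic energy between the minima at the two ends of the path at B3LYP-D3(BJ)/def2-SVP in the gas phase.

It also has a reaction energy of 1.7 kcal/mol in electronic energy between the minima at the two ends of the path at ωB97M-V/def2-TZVP//B3LYP-D3(BJ)/def2-SVP in the gas phase.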